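Take the drawing first: `C[C:9]#[N+:8][CH2-:6].COC[C:4](C)=[CH2:5]>>COC[C@:4]1(C)[C:9](C)=[N:8][CH2:6][CH2:5]1`. The first molecule has a methyl group on C9, a triple bond from C9 to N8, a positive charge on N8 and a methylene end at C6 that bears the negative charge. The second has a methyl group and a methoxymethyl group on C4, and C5 is a bare methylene end joined to C4 by a double bond. Which bonds have to change? Two bonds form, C9-C4 and C6-C5, while C4-C5 drops to a single bond and C9-N8 drops to a double bond. The product is drawn with a five-membered ring.

As drawn, from left to right, this step is a 1,3-dipolar cycloaddition of a nitrile ylide to an alkene.

What should the barrier look like from these structures alone? The forecaster reasoned that nitrile ylides bend cheaply on the way to the transition state. It thought the frontier orbital gap to a simple alkene would be small. The forecaster judged that the two groups on C4 would leave the alkene unactivated. It expected a barrier that was low yet somewhat above that of an unsubstituted alkene.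

And the energy of the whole step? The forecaster reasoned that one carbon-carbon pi bond and the weak delocalised bonding of the dipole would give way to two strong carbon-carbon sigma bonds. It expected the charge separation of the ylide to be relieved. It thought the five-membered ring would cost little. It expected small costs from the lost conjugation of the ylide and from the quaternary centre at C4. It concluded that the step should be strongly exothermic.

Any number needs its terms fixed first: here the level is ωB97M-V/def2-TZVP//B3LYP-D3(BJ)/def2-SVP in the gas phase, energies are told in electronic energy and a barrier is measured from the separated molecules, save where something else is named. How high is the saddle point, then? The step faces a barrier of 7.3 kcal/mol at ωB97M-V/def2-TZVP//B3LYP-D3(BJ)/def2-SVP in the gas phase, in electronic energy, above the separated molecules. The blind forecast of 9.0 kcal/mol for the barrier in electronic energy above the separated molecules at ωB97M-V/def2-TZVP//B3LYP-D3(BJ)/def2-SVP in the gas phase turned out 1.7 kcal/mol too high, which counts as a hit.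

From where else can the count begin? The other start is the minimum at the reactant end of the path, and there the calculation shows a barrier of 11.1 kcal/mol at ωB97M-V/def2-TZVP//B3LYP-D3(BJ)/def2-SVP in the gas phase, in electronic energy, above the complex of the two partners. How far apart do the two zeros lie on the level of the geometry? Counted from the complex of the two partners the barrier in electronic energy at B3LYP-D3(BJ)/def2-SVP in the gas phase is 4.8 kcal/mol higher than counted from the separated molecules. One caution: in a basis of this size each partner borrows the other's basis functions once the two are close, which lowers the complex and the transition state by a few kcal/mol against the separated molecules (basis-set superposition).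

What does the barrier do when only the level changes? Level after level on the same structures (the saddle point and the minima on both sides, from B3LYP-D3(BJ)/def2-SVP), the barrier in electronic energy above the separated molecules in the gas phase reads 4.4 kcal/mol at B3LYP-D3(BJ)/def2-SVP, 10.5 kcal/mol at B3LYP/6-31G(d), 3.0 kcal/mol at B3LYP-D3(BJ)/6-31G(d), 7.6 kcal/mol at M06-2X/def2-TZVP and 7.3 kcal/mol at ωB97M-V/def2-TZVP. And each shift against the geometry's own level? From B3LYP-D3(BJ)/def2-SVP to B3LYP/6-31G(d)//B3LYP-D3(BJ)/def2-SVP the barrier, counted from the separated molecules, rises by 6.1 kcal/mol; both barriers are in electronic energy in the gas phase. Next, from B3LYP-D3(BJ)/def2-SVP to B3LYP-D3(BJ)/6-31G(d)//B3LYP-D3(BJ)/def2-SVP the barrier, counted from the separated molecules, falls by 1.4 kcal/mol; both barriers are in electronic energy in the gas phase. Finally, from B3LYP-D3(BJ)/def2-SVP to M06-2X/def2-TZVP//B3LYP-D3(BJ)/def2-SVP the barrier, counted from the separated molecules, rises by 3.2 kcal/mol; both barriers are in electronic energy in the gas phase.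

Where does the step lead? The step has a -77.5 kcal/mol reaction energy at ωB97M-V/def2-TZVP//B3LYP-D3(BJ)/def2-SVP in the gas phase, in electronic energy, between the separate, relaxed molecules of the two sides. The blind forecast of -55.0 kcal/mol for the reaction energy in electronic energy between the separate, relaxed molecules of the two sides at ωB97M-V/def2-TZVP//B3LYP-D3(BJ)/def2-SVP in the gas phase turned out 22.5 kcal/mol too high. The path has a -71.2 kcal/mol reaction energy at ωB97M-V/def2-TZVP//B3LYP-D3(BJ)/def2-SVP in the gas phase, in electronic energy, between the minima at the two ends of the path. The same path has a -63.5 kcal/mol reaction energy at B3LYP-D3(BJ)/def2-SVP in the gas phase, in electronic energy, between the minima at the two ends of the path.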